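`CC[C@@H:2](CC#N)[C:3](=O)[CH:1]=[N+:5]=[N-:9]`

How far along its path does the saddle point of this step lie, and where does that place it among the steps of its class?

The groups at the reacting atoms can be read straight from the drawing. C2 holds one hydrogen, an ethyl group and a cyanomethyl group, and its fourth bond goes to C3, so C2 is a stereocentre. The cyano group stands one methylene away from C2. C3 is the carbonyl carbon of a ketone: it bears a doubly bonded oxygen and sits between C2 and C1. C1 holds one hydrogen and the diazo group, in which N5 carries the formal positive charge and the terminal N9 the formal negative charge. The reactant is thus a diazo ketone, a single molecule with no partner.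

The whole change as drawn is `CC[C@@H:2](CC#N)[C:3](=O)[CH:1]=[N+:5]=[N-:9]>>CC[C@@H:2](CC#N)[CH:1]=[C:3]=O.[N:5]#[N:9]`.

As drawn, from left to right, this step is a Wolff rearrangement.

One molecule goes in and two come out: the ketene `CC[C@H:2]([CH:1]=[C:3]=O)CC#N` and dinitrogen `[N:5]#[N:9]`. On the nitrogen side, C1-N5 breaks, and N5 leaves with N9. N5-N9, drawn as a double bond in the reactant, rises to a triple bond in dinitrogen, and neither product carries a formal charge. On the carbon side, C2-C3 breaks and C2-C1 forms. The carbon C2 thus moves with its ethyl group, its cyanomethyl group and its hydrogen from C3 to the neighbouring C1. The chain of reacting carbons, C2 joined to C3 joined to C1 in the reactant, becomes C2 joined to C1 joined to C3 in the ketene. C3-C1, a single bond as drawn in the reactant, rises to a double bond. C3 keeps its oxygen and so ends with two double bonds, one to C1 and one to oxygen. C1 ends with C2, its hydrogen and the double bond to C3. The drawing keeps the same handedness at C2, with C1 standing in the place held by C3. The ethyl group and the cyanomethyl group take no part in the bond changes. One bond forms and two break, and the three bonds whose progress is at issue along the path are C2-C1, C2-C3 and C1-N5.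

At B3LYP-D3(BJ)/def2-SVP in the gas phase: electronic energies, counted from the minimum at the reactant end of the path; a bond's progress is the share made of its change in Wiberg bond order between the path's two ends.

The barrier comes to 47.6 kcal/mol, the reaction energy to -24.6 kcal/mol.

The saddle point has C2-C1 at 2.28 Å (bond order 0.20), C2-C3 at 1.66 Å (bond order 0.72) and C1-N5 at 2.25 Å (bond order 0.18).

There the three forming and breaking bonds have come 44% of their way on the mean; in its class, 90 steps computed alike, the median is 40% and eight of ten lie between 39% and 41%: this step lies over the upper end of that span.

Halved at the median of their reaction energies, -23.2 kcal/mol, these steps show a median of 40% at the saddle points of the more downhill half and of 40% in the other half: in this class the two halves do not part clearly; this step is of the more downhill half.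

Three classes computed alike, in the order of their median reaction energies, each with that median and with the median of how far the bonds have come at its saddle points: a 1,3-dipolar cycloaddition of an azomethine ylide to an alkyne, 123 steps: -67.2 kcal/mol, 21%; this step's class, 90 steps: -23.2 kcal/mol, 40%; a loss of dihydrogen from a cyclohexa-1,4-diene to an arene, 45 steps: -3.4 kcal/mol, 47%. With the geometries unchanged, a better level, ωB97M-V/def2-TZVP, gives this step a barrier of 37.6 kcal/mol and a reaction energy of -35.2 kcal/mol. At ωB97M-V/def2-TZVP the median reaction energy for this step's class would be about -33 kcal/mol in place of -23.2 kcal/mol.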